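Start with what is drawn. The diene `CO[C:8]1=[CH:1]C[CH:4]=[CH:5]1` is a five-membered ring with a methoxy group on C8, and C8 is bonded to the terminus C1. The other terminus is C4, and the ring's methylene group links C1 to C4. The dienophile `N#C/[CH:6]=[CH:9]/Cl` has a cyano group on C6 and a chlorine on C9, drawn trans across the double bond. What has to be known, then? Which end meets which, and under which name each approach goes.

Two pairings are possible. On the meta paths C1-C6 forms and C4-C9 forms, as written out for the exo meta path: `CO[C:8]1=[CH:1]C[CH:4]=[CH:5]1.N#C/[CH:6]=[CH:9]/Cl>>CO[C:8]1=[CH:5][C@H:4]2C[C@@H:1]1[C@H:6](C#N)[C@H:9]2Cl`. On the para paths C1-C9 and C4-C6 form, as written out for the exo para path: `CO[C:8]1=[CH:1]C[CH:4]=[CH:5]1.N#C/[CH:6]=[CH:9]/Cl>>CO[C:8]1=[CH:5][C@H:4]2C[C@@H:1]1[C@@H:9](Cl)[C@@H:6]2C#N`. In every case C8-C5 rises to a double bond, while C1-C8 and C5-C4 drop to single bonds. C6-C9 drops to a single bond as well. Each pairing comes in an endo and an exo form, four paths in all, and at each transition state the reacting atoms form a ring of six atoms.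

Which of the four should have the smallest barrier? The forecaster reasoned that the methoxy group would make C1 the most nucleophilic end of the diene. It reasoned that the cyano group would make C9 the most electrophilic end of the dienophile. Joining C1 to C9 should then be the best matched pairing, and the para paths should lie below the meta paths. The forecaster thought that a cyano group held endo would gain stabilising overlap with the developing pi system. It expected that endo would beat exo within each pair, and it judged that the regiochemical preference would outweigh the endo-exo preference.

Barriers are counted from the separated molecules; unless something else is named they are given in electronic energy, in the gas phase, at ωB97M-V/def2-TZVP//B3LYP-D3(BJ)/def2-SVP. On the order of the four barriers, the blind forecast that the barriers would rise in the order the endo para path, the exo para path, the endo meta path and the exo meta path holds as far as the calculation tells them apart: in rising order of the barrier in electronic energy above the separated molecules at ωB97M-V/def2-TZVP//B3LYP-D3(BJ)/def2-SVP in the gas phase: the endo para path, 13.1 kcal/mol, and the exo para path, 14.1 kcal/mol, about the same; the endo meta path, 15.4 kcal/mol, and the exo meta path, 16.2 kcal/mol, about the same.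

Can the two para paths be told apart? The barrier in electronic energy above the separated molecules at ωB97M-V/def2-TZVP//B3LYP-D3(BJ)/def2-SVP in the gas phase of the exo para path and that of the endo para path lie 1.0 kcal/mol apart, which counts as about the same. The endo para path and the exo para path lie too close to name a winner. What separates the two endo paths? Here the barrier in electronic energy above the separated molecules at ωB97M-V/def2-TZVP//B3LYP-D3(BJ)/def2-SVP in the gas phase of the endo meta path lies 2.3 kcal/mol above that of the endo para path. Across all four the calculation finds a range of 3.1 kcal/mol between the lowest and the highest value of the barrier in electronic energy above the separated molecules at ωB97M-V/def2-TZVP//B3LYP-D3(BJ)/def2-SVP in the gas phase in the series. And the products themselves? In rising order of the reaction energy in electronic energy between the separate, relaxed molecules of the two sides at ωB97M-V/def2-TZVP//B3LYP-D3(BJ)/def2-SVP in the gas phase: the endo meta path, -35.1 kcal/mol, and the endo para path, -35.0 kcal/mol, and the exo meta path, -34.3 kcal/mol, and the exo para path, -34.3 kcal/mol, about the same.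

The next question is how far the new bonds have come at each transition state, and how that is to be measured. Charges are IAO charges and bond orders are Wiberg bond orders in the IAO basis, at B3LYP-D3(BJ)/def2-SVP. The two forming bonds have made 39% of their change in bond order on average at the transition state of the exo meta path, and the two forming bonds have made 39% of their change in bond order on average at the transition state of the endo meta path. The two forming bonds have made 38% of their change in bond order on average at the transition state of the exo para path, and the two forming bonds have made 36% of their change in bond order on average at the transition state of the endo para path. The transition state is early in all four paths.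

Do the two bonds of a pair advance evenly? In rising order of the synchronicity at the transition state: the endo para path, 0.55; the exo para path, 0.73; the endo meta path, 0.87, and the exo meta path, 0.87, about the same. Which bond of a para pair is the one to watch? At the transition state of the endo para path, C1-C9 is further along than C4-C6. At the transition state of the exo para path, C4-C6 is less advanced than C1-C9.

What does C6, the carbon bearing the cyano group, carry at these transition states? On the para side the calculation has C6 with a charge of -0.29 e at the transition state of the endo para path and C6 with a charge of -0.25 e at the transition state of the exo para path. On the meta side it has C6 with a charge of -0.21 e at the transition state of the exo meta path and C6 with a charge of -0.21 e at the transition state of the endo meta path.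

How far do the barriers hang on the method? The level of the geometries supplies a second set. It holds a 6.3 kcal/mol barrier in electronic energy above the separated molecules at B3LYP-D3(BJ)/def2-SVP in the gas phase on the endo para path. Next comes a 7.4 kcal/mol barrier in electronic energy above the separated molecules at B3LYP-D3(BJ)/def2-SVP in the gas phase on the exo para path. Then there is a 9.1 kcal/mol barrier in electronic energy above the separated molecules at B3LYP-D3(BJ)/def2-SVP in the gas phase on the endo meta path. The set closes with a 10.5 kcal/mol barrier in electronic energy above the separated molecules at B3LYP-D3(BJ)/def2-SVP in the gas phase on the exo meta path.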